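`[H]/N=[C:9](/[N:4]=[C:1](C)C)[C:6](C)=O`

The ring in which the bonds change holds four atoms at the saddle point, C1, N4, C9 and C6, and the step is drawn as `[H]/N=[C:9](/[N:4]=[C:1](C)C)[C:6](C)=O>>C[C:6](=O)[C:1](C)(C)[N:4]=[C:9]=N`. In this step, as in every member of its class, a carbon-carbon bond forms, a carbon-carbon bond breaks, a carbon-nitrogen single bond becomes a double bond and a carbon-nitrogen double bond becomes a single bond; the members are steps that start from one molecule, all from two public data sets and recomputed here. In the steps of one class the same bonds change and the same ones share an atom; the members have at most 10 non-hydrogen atoms.

What is the reactant? It is a single open-chain molecule built around C9. This carbon has three neighbours: a terminal nitrogen that bears one hydrogen, N4, and the carbonyl carbon C6. C9 is double-bonded to the terminal nitrogen and single-bonded to N4 and to C6.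

What sits at the other reacting atoms? N4 bears no hydrogen and links C9 to C1. C1 carries two methyl groups and is double-bonded to N4. C6 carries one methyl group and a doubly bonded oxygen, which makes it the carbon of an acetyl group.

Which bonds change? The new bond C6-C1 forms, and C9-C6 breaks. C9-N4 rises to a double bond, and C1-N4 drops to a single bond.

What is new in the product? It is a carbodiimide that carries a methyl ketone. C9 now bears two double bonds, one to N4 and one to the terminal nitrogen, and has no carbon neighbour. C1 now bears four single bonds, to N4, to the two methyl groups and to the acetyl carbon C6.

In this class one molecule passes through the saddle point; its barriers here are measured from the minimum at the reactant end of the path, at B3LYP-D3(BJ)/def2-SVP, on that level's own geometries and harmonic frequencies, the gas ideal at 1 atm, 298.15 K. To reach a free energy of activation the electronic barrier is corrected for zero-point energy, for thermal enthalpy and, through minus the temperature times its change, for entropy. This step has an electronic barrier of 76.0 kcal/mol; in free energy it stands at 74.6 kcal/mol: a correction of -1.4 kcal/mol. Among 139 steps of this class the correction runs from -4.0 kcal/mol to -0.6 kcal/mol in four cases of five, with -2.2 kcal/mol as its median; the step told here lies inside that range. On a further step of the class take 2.2 kcal/mol off the electronic barrier and keep a margin of 1.8 kcal/mol: that held in at least four of five counted steps. Checked on this step itself: 73.8 kcal/mol from the rule, 74.6 kcal/mol from the calculation, a distance of 0.8 kcal/mol, inside the margin.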